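Bonds to make and break, as drawn in `CN1[CH2:5][C:9](c2ccccc2Cl)=[C:6](C)[CH2:7]1>>Cn1[cH:5][c:9](-c2ccccc2Cl)[c:6](C)[cH:7]1.[H][H]`: H5-H7 forms, while H5-C5 and C7-H7 break. The step drawn here, read from left to right, is a loss of dihydrogen from a five-membered ring (a 1,4-elimination across the ring).

The left side is one molecule, `C[C:6]1=[C:9](c2ccccc2Cl)[CH2:5]N(C)[CH2:7]1`, a dihydropyrrole ring closed through a nitrogen that carries a methyl group. C5 and C7 are its two methylene carbons, both bonded to that nitrogen, and they share no bond with each other. Each holds two hydrogens: H5 and one unnamed hydrogen on C5, H7 and one unnamed hydrogen on C7. C5 is bonded to C9, C7 is bonded to C6, and the ring's one double bond joins C9 and C6. C9 carries an ortho-chlorophenyl group; C6 carries a methyl group. The right side has two molecules. One is `C[c:6]1[cH:7]n(C)[cH:5][c:9]1-c1ccccc1Cl`, a pyrrole, where C5 and C7 each carry one hydrogen. The other is `[H][H]`, dihydrogen, built from H5 and H7. In the Kekulé drawing of the pyrrole, C9-C6 drops to a single bond, while C5-C9 and C6-C7 each rise to a double bond.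

The two levels differ in how the energy is computed, not in the structures: the geometries are those of B3LYP-D3(BJ)/def2-SVP; electronic energies in the gas phase are used throughout; by reaction energy is meant the difference between the separate, relaxed molecules of the two sides. This step's reaction energy reads 4.1 kcal/mol at B3LYP/def2-SVP and 5.9 kcal/mol at B3LYP-D3(BJ)/def2-SVP, a shift of +1.8 kcal/mol. For this class (210 counted steps), the median shift is +1.7 kcal/mol, with eight of ten between +1.4 kcal/mol and +2.1 kcal/mol; this step is among those counted and lies inside that span. Given a further step of the class, its reaction energy at B3LYP/def2-SVP plus 1.7 kcal/mol stands for the one at B3LYP-D3(BJ)/def2-SVP, allowing 0.4 kcal/mol, as far as that span reaches from the median; such a margin covers the move from one level to the other and says nothing of the error left at the second. This step by the rule: 4.1 kcal/mol plus 1.7 kcal/mol comes to 5.8 kcal/mol; the calculation at B3LYP-D3(BJ)/def2-SVP has 5.9 kcal/mol; the difference, 0.1 kcal/mol, is inside the margin.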